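Looking at `C[C:4](C1CCC1)=[O+:8][BH3-:7]>>C[C@H:4](C1CCC1)[O:8][BH2:7]`, which bonds change, and how high is the barrier of this step?

One bond has to be made and one has to be broken: H7-C4 forms and B7-H7 breaks. As drawn, from left to right, this step is a hydride shift from boron to carbon in the Lewis adduct of a borane and a carbonyl compound. Let us read the reactant slowly. It is a single molecule that carries two formal charges. Its carbon part is a ketone: C4 is the carbonyl carbon, and it bears a methyl group, a cyclobutyl ring of four carbons, and O8 through a double bond. O8 carries the formal positive charge and has one further bond, a single bond to B7. B7 carries the formal negative charge and holds four bonds: one to O8 and three to hydrogen. H7 is one of those three hydrogens. The other two hydrogens keep their bonds to B7, and neither the methyl group nor the four-membered ring has a bond that changes.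

H7 starts on B7 and ends on C4, and these two atoms are joined through O8. C4-O8 drops to a single bond. B7-O8 is drawn as a single bond on both sides of the arrow. The product is a neutral molecule with no formal charges. C4 now bears the former H7, the methyl group, the ring and O8, four different groups, and it is drawn as a stereocentre with a defined configuration. O8 now has two single bonds, and B7 now bears O8 and two hydrogens.

Counted from the reactant at its lowest located minimum: electronic energies, gas phase, geometries from B3LYP-D3(BJ)/def2-SVP throughout. From B3LYP-D3(BJ)/def2-SVP to ωB97M-V/def2-TZVP this step's barrier goes from 16.4 kcal/mol to 14.3 kcal/mol: by -2.1 kcal/mol. Eight of ten of the 120 steps of its class computed alike show a move between -2.6 kcal/mol and -0.8 kcal/mol, with a median of -1.8 kcal/mol: this step lies inside that span. A next step of this class computed alike: its barrier at B3LYP-D3(BJ)/def2-SVP plus the class's median, give or take 1.0 kcal/mol, is what to expect at ωB97M-V/def2-TZVP: it held in eight of ten or more of these steps. This step's own sum, 14.6 kcal/mol, misses its barrier at ωB97M-V/def2-TZVP by 0.3 kcal/mol: within the allowance; with nothing added the two barriers lie 2.1 kcal/mol apart; this step is itself among the 120 steps counted.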